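An opening thought on seeing `COC(=O)[C:2](/[CH:3]=[N:5]/C1CCCC1)=[N+:9]=[N-:6]>>COC(=O)[c:2]1[cH:3][n:5](C2CCCC2)[n:6][n:9]1` is of a ring: an open chain stands on the left, a closed one on the right. The forecaster thought of the imine nitrogen offering its lone pair to the end of the diazo group.

The drawing fixes the atoms. C2 carries the ester group and the diazo unit, with N9 bonded to C2 and N6 at the far end. C3 links C2 to N5, and N5 carries the cyclopentyl group. One bond is drawn to form, N5-N6. The triazole on the right has a ring of five atoms. As drawn, from left to right, this step is a ring closure of an alpha-diazoimine to a 1,2,3-triazole.

How high should the climb to that ring be? The forecaster reasoned that no bond would have to break on the way. It expected the stabilization growing in the new ring to ease the closure. The forecaster argued that the ester group on C2 would spread the charge of the diazo carbon and make closure harder. The cyclopentyl group on N5 should keep the lone pair of the imine nitrogen available. The forecaster assumed that an extended form would be the lowest minimum, and that folding it toward the diazo group would add to the cost. The forecaster judged that these effects would partly cancel in its figure for the barrier.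

What should the transition state look like? The forecaster pictured N5 and N6 at a distance drawn from other ring closures of this sort. The forecaster argued that the large pull toward the product would make the saddle point earlier, and it reasoned that the ester group and the folding would make it later. The forecaster concluded that the transition state would be central.

Now the calculation takes over. Unless something else is named, an energy here is a free energy (harmonic, 1 atm) at B3LYP-D3(BJ)/def2-TZVP on geometries from B3LYP-D3(BJ)/def2-SVP in the gas phase, and a barrier is counted from the reactant at its lowest located minimum. The path between the two structures runs over one saddle point: the transition state carries a single imaginary frequency of 156i cm-1. For the step as a whole, the calculation has a reaction energy in free energy (harmonic, 1 atm) between the separate, relaxed molecules of the two sides at B3LYP-D3(BJ)/def2-TZVP//B3LYP-D3(BJ)/def2-SVP in the gas phase that comes to -12.0 kcal/mol. The climb comes out as an 8.7 kcal/mol barrier in free energy (harmonic, 1 atm) above the reactant at its lowest located minimum at B3LYP-D3(BJ)/def2-TZVP//B3LYP-D3(BJ)/def2-SVP in the gas phase. The blind forecast of 17.0 kcal/mol for the barrier in free energy (harmonic, 1 atm) above the reactant at its lowest located minimum at B3LYP-D3(BJ)/def2-TZVP//B3LYP-D3(BJ)/def2-SVP in the gas phase lies 8.3 kcal/mol over the calculated value.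

How far apart do the two nitrogens stand? The optimised structures place N5-N6 at 1.35 Å at the product end of the path and N5-N6 at 2.29 Å at the transition state. The forecast of 2.05 Å for N5-N6 is 0.24 Å shorter than the calculated value.

What do the two nitrogens carry as they meet? The bond orders are of Wiberg's kind, in the IAO basis and the charges are IAO charges, at B3LYP-D3(BJ)/def2-SVP. The calculation assigns -0.31 e on N5 at the reactant end of the path and -0.04 e on N6. The picture at the saddle point is -0.25 e on N5 at the transition state and -0.03 e on N6.

How far have the bonds of the ring come at the top of the climb? The computed structure has N5-N6 with a bond order of 0.29, C3-C2 with a bond order of 1.13 and N5-C3 with a bond order of 1.79. Beside them stands N9-N6 with a bond order of 2.26. N5-N6 stands at 21% of its change in bond order. The blind forecast that the transition state would be central does not hold: the saddle point is early.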